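`CC[N+:4](=[CH2:5])[O-:7].FC(F)(F)[C:2]1=[CH:3]CCC1`

The trifluoromethyl group sits directly on C2 of the ring double bond in `CC[N+:4](=[CH2:5])[O-:7].FC(F)(F)[C:2]1=[CH:3]CCC1>>CC[N:4]1[CH2:5][C@:2]2(C(F)(F)F)CCC[C@@H:3]2[O:7]1`, and C3, the other carbon of that double bond, bears one hydrogen and a ring methylene. In the other molecule N4 carries the ethyl group and a formal positive charge, O7 carries a formal negative charge, and C5 is a methylene end joined to N4 by a double bond. The step drawn here, read from left to right, is a 1,3-dipolar cycloaddition of a nitrone to an alkene. The group on the reacting carbon of the ring sits under the dipole's middle atom, and the ring that holds the reacting double bond points away from that atom. Partner A is `[CH2:5]=[N+:4]([O-:7])CC`, which bears N4, C5 and O7, and partner B is `FC(F)(F)[C:2]1=[CH:3]CCC1`, which bears C2 and C3.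

Two bonds form. C5-C2 joins the methylene end to the ring carbon bearing the trifluoromethyl group, and O7-C3 joins the oxygen to the neighbouring ring carbon. C5-N4 drops to a single bond, and C2-C3 drops to a single bond. In the product C2 has four carbon neighbours.

The forecaster reasoned that the trifluoromethyl group would lower the empty orbital of the alkene and leave C3 the more electron-poor carbon. It expected the nucleophilic oxygen O7 to head for C3. It reasoned that the new quaternary centre at C2 would make C5-C2 the lagging bond. The forecaster concluded that O7-C3 should be further along than C5-C2 at the transition state. It assumed that O7-C3 would also be the shorter forming distance because an oxygen-carbon bond would be intrinsically shorter. The forecaster judged that building a quaternary centre from a trisubstituted alkene would cost extra, and that the orbital match should offset some of that cost.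

The path runs in one stage. The reacting atoms form a ring of five atoms in the optimised structure, which has C5-C2 at 2.22 Å and O7-C3 at 2.07 Å at the transition state. For C5-C2, the forecast of 2.30 Å for C5-C2 came out 0.08 Å too long, which counts as a hit. The forecast of 2.02 Å for O7-C3 came out 0.05 Å too short, which counts as a hit. The product end of the path has C5-C2 measuring 1.56 Å at the product end of the path and O7-C3 measuring 1.44 Å.

How far has each bond come? In the figures that follow, the charges are IAO charges and the bond orders are of Wiberg's kind, in the IAO basis, at B3LYP-D3(BJ)/def2-SVP. C5-C2 has covered 37% of the way to its product bond order at the transition state, and O7-C3 has covered 39% of the way to its product bond order. On the relative progress of the two new bonds, the blind forecast that O7-C3 would be further along than C5-C2 at the transition state does not hold: O7-C3 and C5-C2 are about equally far along at the transition state. Along the path C5-C2 and O7-C3 change together, with a synchronicity of 0.98 at the transition state. Of the bonds already present in the reactants, the structure shows a C5-N4 bond order of 1.40 at the transition state, a C2-C3 bond order of 1.43 and an N4-O7 bond order of 1.21. The two forming bonds have made 38% of their change in bond order on average, and the saddle point is early.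

Which partner gives electrons? Partner A has given up 0.04 e of charge at the transition state, and partner B has taken up 0.04 e of charge at the transition state. The frontier orbitals offer a second view of the same question: the gap from the HOMO of partner B to the LUMO of partner A at B3LYP-D3(BJ)/def2-SVP, 6.6 eV, is larger than the gap from the HOMO of partner A to the LUMO of partner B at B3LYP-D3(BJ)/def2-SVP, 5.7 eV.

Energies come next, and what follows is electronic energy at ωB97M-V/def2-TZVP on geometries from B3LYP-D3(BJ)/def2-SVP in the gas phase, with each barrier counted from the separated molecules, wherever nothing else is named. What does it cost to bend each partner into its shape at the saddle point? The electronic distortion energy of partner B at B3LYP-D3(BJ)/def2-SVP in the gas phase, 10.4 kcal/mol, is smaller than that of partner A, 12.6 kcal/mol. Set against these costs is an electronic interaction energy of -22.1 kcal/mol between the two distorted partners at the transition state at B3LYP-D3(BJ)/def2-SVP in the gas phase.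

How high is the barrier, then? The calculation gives a 6.8 kcal/mol barrier above the separated molecules, in electronic energy at ωB97M-V/def2-TZVP//B3LYP-D3(BJ)/def2-SVP in the gas phase. The blind forecast of 15.0 kcal/mol for the barrier in electronic energy above the separated molecules at ωB97M-V/def2-TZVP//B3LYP-D3(BJ)/def2-SVP in the gas phase came out 8.2 kcal/mol too high. The step ends with a reaction energy that comes to -39.4 kcal/mol between the separate, relaxed molecules of the two sides, in electronic energy at ωB97M-V/def2-TZVP//B3LYP-D3(BJ)/def2-SVP in the gas phase.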